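How high is the barrier of the step `Fc1cc(F)cc(/[CH:4]=[CH:7]\[CH2:2][O:9][C:5](C(F)(F)F)=[NH:1])c1>>Fc1cc(F)cc([C@@H:4]([NH:1][C:5](C(F)(F)F)=[O:9])[CH:7]=[CH2:2])c1`, and what does its transition state look like?

The forecaster pictured one cyclic transition state of six atoms. As drawn, from left to right, this step is a [3,3]-sigmatropic rearrangement of an allylic imidate to an amide (the Overman type).

The structures show what has to change. In the reactant, O9 links C2 to C5, and C5 bears the trifluoromethyl group and a double bond to N1. C4 bears the difluorinated aryl ring and a double bond to C7, and C7 is joined to C2. Across the arrow, N1-C4 forms and O9-C2 breaks. C5-O9 rises to a double bond and N1-C5 drops to a single bond. C2-C7 rises to a double bond and C7-C4 drops to a single bond.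

The forecaster reasoned that the trifluoromethyl group would make the nitrogen a weaker nucleophile toward C4 and the oxygen a good leaving group. It reasoned that the carbon-oxygen bond should be stretched and that the new carbon-nitrogen bond should still be long. The forecaster thought that both bonds would be only partly made and broken, so it judged that the transition state would lie in the middle of the path. For the energy, the forecaster reasoned that the conjugation between the aryl group and the alkene would be lost as C4 goes tetrahedral, which would add to the cost of the step. The forecaster assumed that the aryl group could spread some of the positive charge on the allyl fragment and repay part of that cost. It concluded that the electron-poor aryl group and the lost conjugation should push the barrier upward.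

The calculation locates a saddle point with a single imaginary frequency of 373i cm-1. Its reacting atoms form a ring of six atoms, a chair.

For the forming bond, the optimised structures have an N1-C4 distance of 1.46 Å at the product end of the path and an N1-C4 distance of 2.26 Å at the transition state. The forecast of 2.15 Å for N1-C4 was 0.11 Å too short, which counts as a hit. For the breaking bond, they have an O9-C2 distance of 1.45 Å at the reactant end of the path and an O9-C2 distance of 2.06 Å at the transition state. The forecast of 1.95 Å for O9-C2 was 0.11 Å too short, which counts as a hit.

The next question is the bonding at the saddle point. Bond orders are Wiberg bond orders in the IAO basis and charges are IAO charges, at B3LYP-D3(BJ)/def2-SVP. The forming and breaking bonds carry a bond order of 0.28 for N1-C4 at the transition state and a bond order of 0.31 for O9-C2. On the side of C5 stand a bond order of 1.42 for C5-O9 and a bond order of 1.54 for N1-C5. On the allyl carbons stand a bond order of 1.48 for C2-C7 and a bond order of 1.42 for C7-C4. N1-C4 has made 29% of its change in bond order, and O9-C2 has made 65% of its change in bond order. The two forming and breaking bonds have made 47% of their change in bond order on average, with a synchronicity of 0.61 at the transition state. The blind forecast that the transition state would be central holds: this is a central transition state. At the transition state, O9-C2 is further along than N1-C4. Along the path the bonds change in one stage, and along the path O9-C2 changes before N1-C4. Of the stretching of the two forming and breaking bonds in the imaginary mode, O9-C2 makes up 54%.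

That leaves the energy. Energies are given in electronic energy at ωB97M-V/def2-TZVP//B3LYP-D3(BJ)/def2-SVP in the gas phase, unless something else is named, and a barrier is counted from the reactant at its lowest located minimum. Between the two ends of the step, the calculation places a reaction energy in electronic energy between the separate, relaxed molecules of the two sides at ωB97M-V/def2-TZVP//B3LYP-D3(BJ)/def2-SVP in the gas phase that comes to -15.1 kcal/mol. With the saddle point and the minima on both sides kept as optimised at B3LYP-D3(BJ)/def2-SVP, the barrier in electronic energy above the reactant at its lowest located minimum in the gas phase comes to 34.1 kcal/mol at B3LYP-D3(BJ)/def2-SVP, 42.0 kcal/mol at M06-2X/def2-TZVP, 38.5 kcal/mol at PBE0-D3(BJ)/def2-SVP, 40.1 kcal/mol at ωB97X-D/def2-TZVP and 39.5 kcal/mol at ωB97M-V/def2-TZVP. The blind forecast of 29.0 kcal/mol for the barrier in electronic energy above the reactant at its lowest located minimum at ωB97M-V/def2-TZVP//B3LYP-D3(BJ)/def2-SVP in the gas phase was 10.5 kcal/mol too low.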